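`O=C(O[C@@H]1C[C:7](O)C[C@@H](O)[C@H]1O)c1cc(O)c(O)c(O)c1`

C7 is a ring carbon of the substrate `O=C(O[C@@H]1C[C:7](O)C[C@@H](O)[C@H]1O)c1cc(O)c(O)c(O)c1`. It carries a hydroxyl group and an unpaired electron, and its two ring neighbours are methylene carbons. In the methyl acrylate `COC(=O)[CH:9]=[CH2:6]`, C6 is the methylene end of the alkene and C9 carries the ester group.

Which bonds change? The product is `COC(=O)[CH:9][CH2:6][C@:7]1(O)C[C@@H](O)[C@@H](O)[C@H](OC(=O)c2cc(O)c(O)c(O)c2)C1`. C7-C6 forms, and C6-C9 turns into a single bond. In the product the unpaired electron sits on C9. The step is an addition of a carbon radical to an alkene with an acceptor group.

What should the structures lead one to expect? The forecaster reasoned that the hydroxyl group on C7 would make the radical strongly nucleophilic. The acrylate should offer a low-lying acceptor orbital with its largest coefficient at C6. A carbon-carbon sigma bond replacing a pi bond should make the step clearly exothermic. That should give an early transition state with a long forming bond. The forecaster reasoned that the free energy barrier would stand above the electronic one. It thought that contacts between the ring hydroxyl groups and the ester group might be partly lost at the saddle point. It also reasoned that the stiffening of soft modes between the partners would cost entropy.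

How long is the forming bond at the saddle point? The optimised structure has C7-C6 measuring 2.35 Å at the saddle. The guess of 2.30 Å for C7-C6 turned out 0.05 Å too short.

What of the alkene bond? The computation shows C6-C9 at 1.32 Å at the path's start, C6-C9 measuring 1.35 Å in the transition state and C6-C9 measuring 1.48 Å in the path's last minimum.

What is the barrier? The measure is gas-phase free energy (low modes after Grimme, at 298 K and 1 atm), from the complex of both partners. A neural network potential named OrbMol v2 yielded the structures and energies. This step has a barrier that comes to 4.7 kcal/mol. The blind forecast of 8.0 kcal/mol for the barrier came out 3.3 kcal/mol too high. One conformer and arrangement of the partners was followed, and a lower one is not ruled out.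

And the energy of the product side? Here stands a reaction energy that comes to -22.5 kcal/mol between the two end minima. The potential stands in for ωB97M-V with def2-TZVPD.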